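Notes to self on what "the barrier" means for one saddle point. Start with the drawn structures. The allyl partner is `C1CO[B:8]([CH2:5][CH:9]=[CH2:3])O1`: boron B8 sits in a five-membered ring between two oxygens, with plain methylene groups behind them, and carries the allyl chain through C5. The aldehyde is `C1CC1[CH:1]=[O:4]`, with a cyclopropyl ring directly on the carbonyl carbon C1. Going to `C1CO[B:8]([O:4][C@@H:1](C2CC2)[CH2:3][CH:9]=[CH2:5])O1`, C3-C1 forms, B8-O4 forms and C5-B8 breaks. C9-C5 rises to a double bond, C3-C9 drops to a single bond, and O4-C1 drops to a single bond. The reacting atoms form a ring of six atoms at the transition state, and the shape is a boat.

What would one say before any number? The forecaster reasoned that a closed transfer with no charged intermediate should cost a middling amount in the gas phase. It reasoned that the ring oxygens damp the acidity of boron, so that the carbonyl would be activated mainly as bonding to boron develops. The cyclopropyl group was expected to make C1 somewhat harder to attack. The forecaster thought the boat would add a further cost through eclipsing across the ring. For the reaction energy, the forecaster argued that a boron-oxygen bond and a carbon-carbon bond should outweigh a boron-carbon bond and a carbonyl pi bond.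

Convention for everything below: barriers are counted from the separated molecules; unless something else is named they are given in electronic energy, in the gas phase, at ωB97M-V/def2-TZVP//B3LYP-D3(BJ)/def2-SVP. The calculation finds a barrier of 15.3 kcal/mol in electronic energy above the separated molecules at ωB97M-V/def2-TZVP//B3LYP-D3(BJ)/def2-SVP in the gas phase. On that number, the blind forecast of 17.0 kcal/mol for the barrier in electronic energy above the separated molecules at ωB97M-V/def2-TZVP//B3LYP-D3(BJ)/def2-SVP in the gas phase came out 1.7 kcal/mol too high, which counts as a hit. The blind forecast of -23.0 kcal/mol for the reaction energy in electronic energy between the separate, relaxed molecules of the two sides at ωB97M-V/def2-TZVP//B3LYP-D3(BJ)/def2-SVP in the gas phase came out 15.9 kcal/mol too high.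

Now the kinds of energy. With vibrations in, going from electronic energy to electronic energy with zero-point energy at B3LYP-D3(BJ)/def2-SVP in the gas phase raises the barrier, counted from the separated molecules, by 1.7 kcal/mol. Next, going from electronic energy to enthalpy at B3LYP-D3(BJ)/def2-SVP in the gas phase moves the barrier, counted from the separated molecules, by 0.4 kcal/mol, which counts as about the same. The free energy comes out as a barrier of 32.5 kcal/mol in free energy (harmonic, 1 atm) above the separated molecules at ωB97M-V/def2-TZVP//B3LYP-D3(BJ)/def2-SVP in the gas phase. Treating the low modes differently leaves a barrier of 32.0 kcal/mol in free energy (low modes after Grimme, 1 atm) above the separated molecules at ωB97M-V/def2-TZVP//B3LYP-D3(BJ)/def2-SVP in the gas phase. The standard state of a free energy for dissolved species is a fixed reference concentration for every species, in place of the fixed reference pressure used for a gas. Changing the standard state of the harmonic value yields a barrier of 30.7 kcal/mol in free energy (harmonic, 1 M) above the separated molecules at ωB97M-V/def2-TZVP//B3LYP-D3(BJ)/def2-SVP in the gas phase. With both changes made, the same saddle point has a barrier of 30.1 kcal/mol in free energy (low modes after Grimme, 1 M) above the separated molecules at ωB97M-V/def2-TZVP//B3LYP-D3(BJ)/def2-SVP in the gas phase.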